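The reactant `C=[C:2]1C[CH:1]=[C:8](O)[C:5]1=[O:4]` is a five-membered carbocycle. C5 is the carbon of a ketone group and carries O4. On one side C5 is bonded to C2, which bears an exocyclic methylene group; on the other side it is bonded to C8, which bears a hydroxyl group and is joined to C1 by a double bond. A single ring methylene links C1 and C2. The product `C=[C:2]1C[CH:1]1[C:8](O)=[C:5]=[O:4]` is a three-membered carbocycle made of C1, C2 and that methylene carbon, and it keeps the exocyclic methylene group on C2. Written with labels, the step is `C=[C:2]1C[CH:1]=[C:8](O)[C:5]1=[O:4]>>C=[C:2]1C[CH:1]1[C:8](O)=[C:5]=[O:4]`.

The drawn structures name the changes. C2-C1 forms. C5-C2 breaks. C8-C1 drops to a single bond, and C5-C8 rises to a double bond. C5 thereby ends as the central carbon of a chain of two adjoining double bonds that runs from C8 to O4, attached to the new small ring through C1. At the saddle point, four of the five labelled atoms form a ring, and C5-O4, a bond that is drawn double on both sides and changes only in its computed order, lies outside it.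

All stationary points were optimised at B3LYP-D3(BJ)/def2-SVP; every other level enters as a single point on those geometries. How high is the barrier of this ring contraction, and how does the number differ with the level that evaluates it? For the bookkeeping, barriers are counted from the minimum at the reactant end of the path; unless something else is named they are given in electronic energy, in the gas phase, at B3LYP-D3(BJ)/def2-SVP.

The shifts come before the absolute values. Within the geometry's own level, at B3LYP-D3(BJ)/def2-SVP, in electronic energy, the D3(BJ) dispersion term moves the barrier, counted from the minimum at the reactant end of the path, by 0.8 kcal/mol, which counts as about the same. With the next level, in electronic energy in the gas phase, the change from B3LYP-D3(BJ)/def2-SVP to M06-2X/def2-TZVP//B3LYP-D3(BJ)/def2-SVP moves the barrier, counted from the minimum at the reactant end of the path, by 0.5 kcal/mol, which counts as about the same. With the remaining level, in electronic energy in the gas phase, the change from B3LYP-D3(BJ)/def2-SVP to ωB97M-V/def2-TZVP//B3LYP-D3(BJ)/def2-SVP raises the barrier, counted from the minimum at the reactant end of the path, by 3.3 kcal/mol.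

The barriers themselves are taken in the same order of levels: on the geometries optimised at B3LYP-D3(BJ)/def2-SVP, the saddle point's and those of the minima on both sides, the barrier in electronic energy above the minimum at the reactant end of the path in the gas phase comes to 89.1 kcal/mol at B3LYP-D3(BJ)/def2-SVP, 88.3 kcal/mol at B3LYP/def2-SVP, 89.6 kcal/mol at M06-2X/def2-TZVP and 92.5 kcal/mol at ωB97M-V/def2-TZVP.

What does the step cost between its two end minima? The geometry's own level yields a reaction energy in electronic energy between the minima at the two ends of the path at B3LYP-D3(BJ)/def2-SVP in the gas phase that comes to 61.0 kcal/mol. Leaving out the dispersion term gives a reaction energy in electronic energy between the minima at the two ends of the path at B3LYP/def2-SVP//B3LYP-D3(BJ)/def2-SVP in the gas phase that comes to 59.8 kcal/mol. The third level returns a reaction energy in electronic energy between the minima at the two ends of the path at M06-2X/def2-TZVP//B3LYP-D3(BJ)/def2-SVP in the gas phase that comes to 55.5 kcal/mol. The fourth level has a reaction energy in electronic energy between the minima at the two ends of the path at ωB97M-V/def2-TZVP//B3LYP-D3(BJ)/def2-SVP in the gas phase that comes to 58.4 kcal/mol.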